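At the reactant end of the path stands an open-chain nitrile imine, `CC#[N+][N-]/C(C)=C(\C)CC`, and the step under discussion is drawn as `CC/[C:6](=[C:1](\C)[N-:2][N+:9]#[C:7]C)[CH3:5]>>CC[C:6](/[C:1](C)=[N:2]\[N:9]=[CH:7]\C)=[CH2:5]`. In this reactant N2 carries the formal negative charge and N9 the formal positive charge. N9 is triply bonded to C7, which bears a methyl group. N2 is attached to C1, which bears a second methyl group and is doubly bonded to C6. C6 in turn carries an ethyl group and the methyl carbon C5, and one of the hydrogens on C5 is H5. In the drawn product the former H5 is bonded to C7 and C5 is a methylene end. The chain C5, C6, C1, N2, N9, C7 holds six atoms, with the carbon that gives up H5 at one end and the carbon that takes it at the other.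

As drawn, from left to right, this step is a [1,6] shift of hydrogen from a methyl group, cis to the dipole on the far carbon of the vinyl group, to the nitrile carbon of an N-vinyl nitrile imine, giving an azine. This shift is one of two rival steps of this nitrile imine, and this calculation does not show it to beat the other, ring closure to a 4H-pyrazole.

The drawing settles which bonds are at stake. H5-C5 breaks and H5-C7 forms. C5-C6 rises to a double bond, C6-C1 drops to a single bond, C1-N2 rises to a double bond, and N9-C7 drops to a double bond. What the drawing leaves open is the energy of the step and the place of the transition state along the path.

Two conventions apply from here on: unless something else is named, an energy here is an electronic energy at B3LYP-D3(BJ)/def2-SVP in the gas phase and a barrier is counted from the minimum at the reactant end of the path, and the bond orders are of Wiberg's kind, in the IAO basis and the charges are IAO charges. The atom to watch is H5, with its distances to C7 and C5: once 6% of the stretch of the path in which the bonds change lies behind, the electronic energy at B3LYP-D3(BJ)/def2-SVP in the gas phase has come to 9.7 kcal/mol above the minimum at the reactant end of the path; H5-C7 measures 1.96 Å (bond order 0.06), H5-C5 measures 1.12 Å (0.89).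

Where does the transition state lie? The transition state comes at 49% of the stretch of the path in which the bonds change. What are the lengths and bond orders of H5-C7 and H5-C5 there? Once 49% of the stretch of the path in which the bonds change lies behind, the electronic energy at B3LYP-D3(BJ)/def2-SVP in the gas phase has come to 19.0 kcal/mol above the minimum at the reactant end of the path; H5-C7 measures 1.40 Å (bond order 0.41), H5-C5 measures 1.33 Å (0.52).

How high is the barrier? The calculation gives a barrier of 19.0 kcal/mol at B3LYP-D3(BJ)/def2-SVP in the gas phase, in electronic energy, above the minimum at the reactant end of the path. Beside it stands a barrier of 22.1 kcal/mol at ωB97M-V/def2-TZVP//B3LYP-D3(BJ)/def2-SVP in the gas phase, in electronic energy, above the minimum at the reactant end of the path.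

Is the transition state early or late? Early or late is judged here by the bond orders: on average the two forming and breaking bonds have come 45% of their way at the transition state (early under 40%, late over 60%), which makes it central; the place on the way, in per cent of the stretch, is a second measure. The path runs in one stage.

The same two distances, H5-C7 and H5-C5, are taken up once more: once 97% of the stretch of the path in which the bonds change lies behind, the electronic energy at B3LYP-D3(BJ)/def2-SVP in the gas phase has come to 2.5 kcal/mol above the minimum at the reactant end of the path; H5-C7 measures 1.10 Å (bond order 0.87), H5-C5 measures 2.01 Å (0.04).

From the point at 97% of that stretch the energy has 26.4 kcal/mol yet to fall to the minimum at the product end of the path. The calculation finds a -23.9 kcal/mol reaction energy at B3LYP-D3(BJ)/def2-SVP in the gas phase, in electronic energy, between the minima at the two ends of the path.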